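`Clc1cccc([C:5]2(c3cccc(Cl)c3)[N:3]=[N:2][CH2:4][S:7]2)c1`

Take the two bonds that have to break, C4-N2 and N3-C5, and find them in the reaction as drawn: `Clc1cccc([C:5]2(c3cccc(Cl)c3)[N:3]=[N:2][CH2:4][S:7]2)c1>>Clc1cccc([C-:5](c2cccc(Cl)c2)[S+:7]=[CH2:4])c1.[N:3]#[N:2]`. The step drawn here, read from left to right, is a loss of dinitrogen from a 2,5-dihydro-1,3,4-thiadiazole to a reactive thiocarbonyl ylide, which goes on to a thiirane in the Barton-Kellogg olefination. What do you start from? You start from one molecule with a five-membered ring, whose atoms run C5, N3, N2, C4, S7 and back to C5. N3 and N2 share a double bond. C4 is a methylene carbon with two hydrogens, bonded to N2 on one side and to S7 on the other. And what sits on C5? Besides its ring neighbours N3 and S7, it carries two identical chlorophenyl rings, each with its chlorine meta to the carbon attached to C5. Which bond has to be made? As drawn, no new pair of atoms is joined: every bond between the reacting atoms in the products links two atoms that are already bonded in the ring. C4-N2 breaks at the methylene carbon and N3-C5 breaks at the diaryl carbon, and the ring opens to give two molecules. What is new on the right-hand side? N2 and N3 now form dinitrogen, with a triple bond between them. C4-S7 rises to a double bond, S7 bears a formal positive charge, and C5 bears a formal negative charge. Measured from the reactant at its lowest located minimum, the two barriers share one level, B3LYP-D3(BJ)/def2-SVP in the gas phase, which also gave geometries and harmonic frequencies; in this class one molecule passes through the saddle point. No vibration is ever at rest; what all of them keep at absolute zero is the zero-point energy, and its change enters the barrier. With zero-point energy the barrier of this step reads 17.4 kcal/mol, in electronic energy 19.7 kcal/mol: they differ by the correction, -2.3 kcal/mol. -2.5 kcal/mol is the median correction over 36 of the class's steps, and -2.8 kcal/mol to -2.3 kcal/mol holds four in five of them; the step told here lies at the upper end of that range. For a further step of the class: its electronic barrier less 2.5 kcal/mol, margin 0.3 kcal/mol: enough in at least four of five counted steps. Here: 19.7 kcal/mol less 2.5 kcal/mol leaves 17.2 kcal/mol, against 17.4 kcal/mol computed: 0.2 kcal/mol apart, inside the margin.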